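At the reactant end of the path stand two molecules, `C[N-:2][N+:5]#[C:3]C(F)(F)F` and `Fc1cccc([CH:6]=[O:4])c1`. In the molecule with two nitrogen atoms, a chain runs from N2 through N5 to C3. N2 carries a methyl group and a formal negative charge, N5 carries a formal positive charge, and C3, joined to N5 by a triple bond, carries the trifluoromethyl group. In the aldehyde, C6 bears one hydrogen, is doubly bonded to O4 and stands on a benzene ring that has a fluorine atom in the meta position. The reaction as drawn is `C[N-:2][N+:5]#[C:3]C(F)(F)F.Fc1cccc([CH:6]=[O:4])c1>>C[N:2]1[N:5]=[C:3](C(F)(F)F)[O:4][C@H:6]1c1cccc(F)c1`. As drawn, from left to right, this step is a 1,3-dipolar cycloaddition of a nitrile imine to a carbonyl group. Two bonds form, C3-O4 and N2-C6, so the two ends of the chain, C3 and N2, become attached to the two atoms of the carbonyl group. O4-C6 drops to a single bond, and C3 and N5 are joined by a double bond in the drawn product, which has no formal charges left. N2, N5, C3, O4 and C6 make up a five-membered ring there, in which C6 carries the fluorophenyl ring and one hydrogen, N2 keeps its methyl group and C3 keeps the trifluoromethyl group.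

To follow these changes along the path, two conventions are needed. Here the level is B3LYP-D3(BJ)/def2-SVP in the gas phase, energies are told in electronic energy and a barrier is measured from the complex of the two partners, save where something else is named. By bond order is meant the Wiberg bond order in the IAO basis. The bonds to look at are C3-O4 and N2-C6: the point at 1% of the stretch of the path in which the bonds change has an electronic energy at B3LYP-D3(BJ)/def2-SVP in the gas phase of 5.7 kcal/mol above the complex of the two partners, with 2.51 Å for C3-O4 (bond order 0.04), 2.53 Å for N2-C6 (0.07). Where does the transition state lie in the stretch in which C3-O4 and N2-C6 form? The transition state comes at 42% of the stretch of the path in which the bonds change. How high is the barrier to forming C3-O4 and N2-C6? The calculation gives a barrier of 11.6 kcal/mol in electronic energy above the complex of the two partners at B3LYP-D3(BJ)/def2-SVP in the gas phase. Beside it stands a barrier of 13.5 kcal/mol in electronic energy above the complex of the two partners at ωB97M-V/def2-TZVP//B3LYP-D3(BJ)/def2-SVP in the gas phase. How much of the change in bond order of C3-O4 and N2-C6 has been made at the transition state? The two forming bonds have made 27% of their change in bond order at the transition state, on average: by that measure (under 40% early, over 60% late) it is early; where it lies on the way, in per cent of the stretch, is another measure. At that saddle point the bonds to read are again C3-O4 and N2-C6: the point at 42% of the stretch of the path in which the bonds change has an electronic energy at B3LYP-D3(BJ)/def2-SVP in the gas phase of 11.6 kcal/mol above the complex of the two partners, with 2.01 Å for C3-O4 (bond order 0.28), 2.23 Å for N2-C6 (0.26). The point at 42% of that stretch is not the path's end: its energy stands 52.3 kcal/mol above the minimum at the product end of the path. The step has a reaction energy of -40.7 kcal/mol in electronic energy between the minima at the two ends of the path at B3LYP-D3(BJ)/def2-SVP in the gas phase.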